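Bonds to track in `C[c:5]1[n:6][n:9](C2OCCO2)[c:8](=O)[o:7]1>>C[C:5]#[N+:6][N-:9]C1OCCO1.O=[C:8]=[O:7]`: C5-O7 and N9-C8 have to break, and C5-N6 and C8-O7 have to end as multiple bonds. As drawn, from left to right, this step is a loss of carbon dioxide from a 1,3,4-oxadiazol-2(3H)-one to a nitrile imine.

The reactant `C[c:5]1[n:6][n:9](C2OCCO2)[c:8](=O)[o:7]1` is a five-membered ring; going round it gives C5, N6, N9, C8, O7 and back to C5. C5 carries a methyl group and is bonded to N6 and O7. N6 has no substituent and sits between C5 and N9. N9 carries the one large substituent, a dioxolane ring attached through the carbon that lies between that ring's two oxygens; this carbon also bears a hydrogen. C8 is a carbonyl carbon, with its exocyclic oxygen, and is bonded to N9 and O7. O7 links C5 and C8.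

The two bonds that break both belong to the five-membered ring, and they lie on either side of the pair C8 and O7. Cutting both splits the ring into two pieces: C8 with its two oxygens, and the open chain C5, N6, N9. Nothing bonds here between atoms that were apart in the reactant, and N6 and N9 stay joined.

What is new sits in the two products. In `C[C:5]#[N+:6][N-:9]C1OCCO1`, C5-N6 is drawn as a triple bond, N6 bears a positive formal charge and N9 a negative one, while the methyl group stays on C5 and the dioxolane ring on N9. In `O=[C:8]=[O:7]`, C8-O7 rises to a double bond, and C8 now bears two double bonds to oxygen.

Barriers from the reactant at its lowest located minimum, in electronic energy, in the gas phase, on geometries optimised at B3LYP-D3(BJ)/def2-SVP. This step's barrier is 53.9 kcal/mol at B3LYP-D3(BJ)/def2-SVP and 51.4 kcal/mol at B3LYP-D3(BJ)/def2-TZVP: it moves by -2.5 kcal/mol. Over 82 steps of the class, computed alike, that change has a median of -2.7 kcal/mol; its middle eight tenths run from -3.3 kcal/mol to -2.5 kcal/mol: this step lies at the upper edge of that span. What to allow for on a next step of this class computed alike: 0.6 kcal/mol around the barrier at B3LYP-D3(BJ)/def2-SVP with the class's median added, as in eight of ten or more of these steps. For this step too the sum came within the allowance: 51.2 kcal/mol, 0.2 kcal/mol from its barrier at B3LYP-D3(BJ)/def2-TZVP; with nothing added the two barriers lie 2.5 kcal/mol apart; this step is itself among the 82 steps counted.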